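Start with what is drawn. In `CC(=O)[N-:6][N+:7](C)=[CH2:4]`, N6 carries the acetyl group and the negative charge, N7 beside it carries the methyl group and the positive charge, and C4 is a methylene end double-bonded to N7. In `O=[N+]([O-])[CH:3]=[CH2:8]`, C3 carries the nitro group and C8 is a bare methylene end. What has to happen? Two new bonds form, one from N6 and one from C4, each to a carbon of the second molecule. C4-N7 drops to a single bond, and C8-C3 drops to a single bond.

Which carbon goes where? One pairing makes C4-C8 and N6-C3, and the nitro-bearing carbon ends up on nitrogen: `CC(=O)[N-:6][N+:7](C)=[CH2:4].O=[N+]([O-])[CH:3]=[CH2:8]>>CC(=O)[N:6]1[N:7](C)[CH2:4][CH2:8][C@H:3]1[N+](=O)[O-]`. The other makes C4-C3 and N6-C8, and the nitro-bearing carbon ends up on carbon: `CC(=O)[N-:6][N+:7](C)=[CH2:4].O=[N+]([O-])[CH:3]=[CH2:8]>>CC(=O)[N:6]1[N:7](C)[CH2:4][C@H:3]([N+](=O)[O-])[CH2:8]1`. Both products, `CC(=O)N1[C@H]([N+](=O)[O-])CCN1C` and `CC(=O)N1C[C@@H]([N+](=O)[O-])CN1C`, hold a five-membered ring. Each pairing has an endo and an exo transition state in the calculation, and the four paths take their names from that: endo or exo, substituted carbon at nitrogen or at carbon. You now have three open questions. How far has each new bond come at its transition state? How high is each barrier? How do the reaction energies compare?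

For how far each bond has come, keep in mind that the bond orders are of Wiberg's kind, in the IAO basis, at B3LYP-D3(BJ)/def2-SVP. Begin with the endo form of the pairing that joins C3 to N6. The optimised structure has 2.08 Å for C4-C8 and 2.49 Å for N6-C3 at the transition state of the endo substituted carbon at nitrogen path, with a synchronicity of 0.53 at the transition state of the endo substituted carbon at nitrogen path. The two forming bonds have made 29% of their change in bond order on average at the transition state of the endo substituted carbon at nitrogen path.

Now swap the pairing and keep the endo form, with C3 meeting C4 and C8 meeting N6. The calculation finds 2.46 Å for C4-C3 and 2.06 Å for N6-C8 at the transition state of the endo substituted carbon at carbon path, with a synchronicity of 0.70 at the transition state of the endo substituted carbon at carbon path. The two forming bonds have made 27% of their change in bond order on average at the transition state of the endo substituted carbon at carbon path.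

Go back to the pairing that joins C3 to N6, this time in its exo form. Here you find 2.14 Å for C4-C8 and 2.40 Å for N6-C3 at the transition state of the exo substituted carbon at nitrogen path, with a synchronicity of 0.65 at the transition state of the exo substituted carbon at nitrogen path. The two forming bonds have made 27% of their change in bond order on average at the transition state of the exo substituted carbon at nitrogen path.

Then comes the exo form with C3 meeting C4. The computed structure shows 2.50 Å for C4-C3 and 2.08 Å for N6-C8 at the transition state of the exo substituted carbon at carbon path, with a synchronicity of 0.73 at the transition state of the exo substituted carbon at carbon path. The two forming bonds have made 26% of their change in bond order on average at the transition state of the exo substituted carbon at carbon path.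

How high are the barriers, then? One convention applies to the energies: barriers are counted from the separated molecules; unless something else is named they are given in electronic energy, in the gas phase, at ωB97M-V/def2-TZVP//B3LYP-D3(BJ)/def2-SVP. In rising order of the barrier in electronic energy above the separated molecules at ωB97M-V/def2-TZVP//B3LYP-D3(BJ)/def2-SVP in the gas phase: the endo substituted carbon at carbon path, 2.6 kcal/mol; the endo substituted carbon at nitrogen path, 3.8 kcal/mol, and the exo substituted carbon at carbon path, 4.4 kcal/mol, about the same; the exo substituted carbon at nitrogen path, 6.2 kcal/mol. Now set the two endo paths side by side. The endo substituted carbon at carbon path is favoured over the endo substituted carbon at nitrogen path, of the paths computed. As for the gap between them, the barrier in electronic energy above the separated molecules at ωB97M-V/def2-TZVP//B3LYP-D3(BJ)/def2-SVP in the gas phase of the endo substituted carbon at nitrogen path lies 1.2 kcal/mol above that of the endo substituted carbon at carbon path. Across the two shapes of one pairing, the barrier in electronic energy above the separated molecules at ωB97M-V/def2-TZVP//B3LYP-D3(BJ)/def2-SVP in the gas phase of the exo substituted carbon at carbon path lies 1.8 kcal/mol above that of the endo substituted carbon at carbon path.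

What can you say of the transition states themselves? Where do they stand along the way? The transition state is early in all four paths. And within the pairing that joins C3 to N6, which new bond has come further? At the transition state of the endo substituted carbon at nitrogen path, C4-C8 is further along than N6-C3, and C4-C8 is further along than N6-C3 at the transition state of the exo substituted carbon at nitrogen path.

Now turn to the products. In rising order of the reaction energy in electronic energy between the separate, relaxed molecules of the two sides at ωB97M-V/def2-TZVP//B3LYP-D3(BJ)/def2-SVP in the gas phase: the endo substituted carbon at nitrogen path, -52.5 kcal/mol, and the exo substituted carbon at nitrogen path, -52.5 kcal/mol, about the same; the endo substituted carbon at carbon path, -49.1 kcal/mol, and the exo substituted carbon at carbon path, -49.1 kcal/mol, about the same. Does the reaction energy go along with the barrier here?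

Among the four paths, in every pair that differs in both, the lower barrier in electronic energy above the separated molecules at ωB97M-V/def2-TZVP//B3LYP-D3(BJ)/def2-SVP in the gas phase goes with the higher reaction energy between the separate, relaxed molecules of the two sides; in two further pairs the barrier differs though the reaction energy does not.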